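Which bonds, by atom label, have to be made and broken in `C[N:8](C)[CH2:5]/[N:9]=[CH:3]\O>>C[N:8](C)[C@H:3](O)[N:9]=[CH2:5]`, and what margin do I keep on its barrier?

What changes in this step is this: a carbon-nitrogen bond forms, a carbon-nitrogen bond breaks, a carbon-nitrogen single bond becomes a double bond and a carbon-nitrogen double bond becomes a single bond; the class of this step holds steps that start from one molecule, taken from a public data set and computed anew, that share one pattern of such changes with it. For the class it counts which bonds change and which of them share an atom, nothing else in the molecule; no member has more than 10 non-hydrogen atoms.

By label, N8-C3 has to form and C5-N8 has to break. The four reacting atoms lie in an open chain, with N8 and C3 at its ends and C5 and N9 between them. N8 is the nitrogen of a dimethylamino group, carrying two methyl groups and joined by a single bond to C5. C5 is a methylene carbon with two hydrogens, and its other single bond goes to N9. N9 has no hydrogen; it is joined to C3 by a double bond. C3 carries one hydrogen and a hydroxyl group. No atom is charged as drawn. At the saddle point N8, C5, N9 and C3 form a ring of four atoms. C3-N9 drops to a single bond and C5-N9 rises to a double bond. New in the product are the dimethylamino group on C3 and a methylene end, C5, double-bonded to N9. C3 now bears hydrogen, hydroxyl, N8 and N9, four different substituents, and it is drawn with a defined configuration.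

B3LYP-D3(BJ)/def2-SVP, gas phase, for energies, geometries and harmonic frequencies alike; in this class one molecule passes through the saddle point, and both barriers count from the minimum at the reactant end of the path. To the electronic barrier is added the change in zero-point energy, the energy that a molecule's vibrations keep even at absolute zero. For this step the calculation gives 58.9 kcal/mol in electronic energy and 57.5 kcal/mol with zero-point energy: its correction is -1.4 kcal/mol. In the 99 steps counted for this class the median correction is -1.6 kcal/mol, four in five from -2.5 kcal/mol to -0.8 kcal/mol; this step's correction lies inside that range. A margin of 0.9 kcal/mol around the electronic barrier less 1.6 kcal/mol took in at least four in five of these steps: keep it for a further step. Here: 58.9 kcal/mol less 1.6 kcal/mol leaves 57.3 kcal/mol, against 57.5 kcal/mol computed: 0.2 kcal/mol apart, inside the margin.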